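`C1CC1[N+:2](=[CH2:6])[O-:1].N#C/[CH:3]=[CH:8]/C#N`

The ring of five atoms in which the bonds change is made up of O1, N2 and C6 of one molecule and C3 and C8 of the other: `C1CC1[N+:2](=[CH2:6])[O-:1].N#C/[CH:3]=[CH:8]/C#N>>N#C[C@@H:3]1[CH2:6][N:2](C2CC2)[O:1][C@H:8]1C#N`. The step drawn here, read from left to right, is a 1,3-dipolar cycloaddition of a nitrone to an alkene. The nitrone `[CH2:6]=[N+:2]([O-:1])C1CC1` brings three of these atoms in a row: the oxygen O1, with the formal negative charge; the nitrogen N2, with the formal positive charge; and the methylene carbon C6, doubly bonded to N2. N2 also bears a cyclopropyl group. The alkene `N#C/[CH:3]=[CH:8]/C#N` brings C3 and C8, joined by its double bond. Each of these two carbons bears one hydrogen and one cyano group, and the cyano groups stand trans across the double bond as drawn. The product `N#C[C@@H:3]1[CH2:6][N:2](C2CC2)[O:1][C@H:8]1C#N` is a single molecule, an isoxazolidine whose saturated ring contains O1 and N2 as neighbours. Two bonds are new on this side: C6-C3 forms between the methylene carbon and one alkene carbon, and O1-C8 forms between the oxygen and the other alkene carbon. C6-N2 drops to a single bond, and C3-C8 drops to a single bond. The formal charges on N2 and O1 are gone. The cyano groups end on neighbouring ring carbons, with C8 the one bound to oxygen, and C3 and C8 are drawn as stereocentres of defined configuration. Each reaction energy is the difference between the separate, relaxed molecules of the two sides: what the product side has, less what the reactant side has; throughout this class two molecules become one; the geometries, the harmonic frequencies and the energies all come from one level, B3LYP-D3(BJ)/def2-SVP in the gas phase; free energies are for ideal gases at 298.15 K, each species at 1 atm. This step's reaction energy: -25.5 kcal/mol in electronic energy, -9.1 kcal/mol in free energy; the correction is +16.4 kcal/mol. The entropy term alone comes to +13.4 kcal/mol: the product is one molecule where two moved and turned freely, and that motion is now vibration; beside the entropy term stands +3.0 kcal/mol of zero-point energy and thermal enthalpy. Across all classes, over 22,021 computed steps in which two molecules become one (none larger than 28 non-hydrogen atoms), around a median of +18.1 kcal/mol, four in five of the corrections lie from +16.1 kcal/mol to +19.7 kcal/mol; without a class to go by, the estimate is the electronic reaction energy plus 18.1 kcal/mol, give or take 2.0 kcal/mol. That margin comes from the classes counted, most of them cycloadditions, and does not hold for every class: many steps that join two molecules add only about 15 kcal/mol. Set apart as this class, 493 counted steps show a median correction of +17.5 kcal/mol, with +16.6 kcal/mol to +18.5 kcal/mol for four in five; the step told here stands under that range. With the class known, add 17.5 kcal/mol to a further step's electronic reaction energy to get the one in free energy, with a margin of 1.0 kcal/mol, as far as that range reaches from the median; both margins are on the correction between the two kinds of energy, neither on the level's own error. For this step the coarser estimate is -7.4 kcal/mol, the computed value -9.1 kcal/mol: 1.7 kcal/mol away, inside the coarser rule's margin of 2.0 kcal/mol. The class's rule yields -25.5 kcal/mol plus 17.5 kcal/mol, that is -8.0 kcal/mol, and leaves 1.1 kcal/mol to the computed -9.1 kcal/mol: outside the class's margin of 1.0 kcal/mol; on this step the class's rule is the closer of the two.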